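`CC[C@@H:4](CC(=O)OC)[C:1](=O)[CH:9]=[N+:7]=[N-:8]>>CC[C@@H:4](CC(=O)OC)[CH:9]=[C:1]=O.[N:7]#[N:8]`

`CC[C@@H:4](CC#N)[C:1](=O)[CH:9]=[N+:7]=[N-:8]>>CC[C@@H:4](CC#N)[CH:9]=[C:1]=O.[N:7]#[N:8]`

The two reactions shown share their class: either one, taken from left to right as drawn, is a Wolff rearrangement.

Both reactions share one reacting frame. In the (methoxycarbonyl)methyl member and in the cyanomethyl member alike, the left-hand side is a single molecule, a diazo ketone: the carbonyl carbon C1 is bonded to C4 and to C9, and C9 carries the diazo unit, with a formal positive charge on N7 and a formal negative charge on N8. The right-hand side of each holds two molecules, a ketene and dinitrogen, the latter made up of N7 and N8. One bond is new on the right-hand side: C4-C9 forms. Two are gone: C4-C1 breaks, and C9-N7 breaks. C1-C9 rises to a double bond, and N7-N8, drawn double on the left-hand side, is drawn triple on the right-hand side. The one group that is changed stands on C4: a methylene carrying the ester group in the (methoxycarbonyl)methyl member, a methylene carrying the cyano group in the cyanomethyl member. That methylene is bonded directly to C4, an atom whose bonds change, on the left-hand side and on the right-hand side of each reaction.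

Only the kind of energy changes; level and medium stay B3LYP-D3(BJ)/def2-SVP and the gas phase; which member has the lower, that is the more negative, reaction energy is said only for differences above 1.0 kcal/mol; right-hand side less left-hand side, taken between the separate, relaxed molecules of the two sides: that is either member's reaction energy; the same structures, optimised at B3LYP-D3(BJ)/def2-SVP, are used for both kinds of energy, and the harmonic frequencies come from that level; free energy is meant at 298.15 K, with each molecule as an ideal gas at 1 atm; both reactions split one molecule into two; the entropy gained with the new free motion enters only the free energy, with a minus sign.

The reaction energies in electronic energy are -20.9 kcal/mol (the (methoxycarbonyl)methyl member) and -22.0 kcal/mol (the cyanomethyl member), so that the cyanomethyl member lies 1.1 kcal/mol lower.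

For the reaction energy in free energy the calculation returns -34.1 kcal/mol for the (methoxycarbonyl)methyl member and -34.2 kcal/mol for the cyanomethyl member; neither is named as the lower, since 0.1 kcal/mol is too close to call.

Subtracting the (methoxycarbonyl)methyl member's reaction energy from the cyanomethyl member's gives the energy of a formal exchange: the cyanomethyl member's reaction forwards, the (methoxycarbonyl)methyl member's backwards.

Between electronic energy and free energy the shifts in reaction energy are -13.2 kcal/mol for the (methoxycarbonyl)methyl member, -12.2 kcal/mol for the cyanomethyl member; the difference between the two changes by 1.0 kcal/mol, from -1.1 kcal/mol to -0.1 kcal/mol.

The count for this class covers 135 pairs built from 108 reactions: the median sizes are 12.5 kcal/mol for the shift of a reaction energy and 0.4 kcal/mol for the change of a difference; in eight pairs out of ten the change stays at 0.7 kcal/mol or less; a lower member is named in electronic energy in 63 pairs; in free energy that member stays lower in 48, gives way in none, and the call is too close in 15; this pair is part of that count.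

On a further pair from this class, carry the difference in electronic energy over unchanged; eight times out of ten the difference in free energy lies within 0.7 kcal/mol of that; in 48 of the 63 ranked pairs the lower member stays the same; the 0.4 kcal/mol of a difference compares with 12.5 kcal/mol for a reaction energy on its own: at least double; the accuracy of the harmonic treatment is not what these counts test.

In this pair the difference changes by 1.0 kcal/mol, outside the rule's 0.7 kcal/mol; in electronic energy the lower reaction energy belongs to the cyanomethyl member; in free energy the call is too close.

How often such an estimate holds was counted on some computed cases of the class; for further cases it may hold less often.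

With the geometries unchanged, a better level, ωB97M-V/def2-TZVP, gives electronic reaction energies of -32.9 kcal/mol for the (methoxycarbonyl)methyl member and -33.0 kcal/mol for the cyanomethyl member. By those values the two reaction energies are too close to rank.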